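Start with the drawing alone: `CCO[CH2:9][C:8][N:6](C)C>>CCO/[CH:9]=[CH:8]\[N:6](C)C`. On the left, C8 is the carbene carbon; it carries the dimethylamino group through N6, and its other neighbour is C9. C9 bears the ethoxy group and two hydrogens, one of them H9. On the right, the former H9 is bonded to C8, and C9 and C8 share a double bond.

The step drawn here, read from left to right, is a 1,2-shift of hydrogen in a singlet carbene.

The drawing fixes the bookkeeping: H9-C8 forms, H9-C9 breaks, and C9-C8 rises to a double bond. It says nothing about the route, so each point has to be asked in turn. Is there a saddle point for this motion at all? The optimised structure has a single imaginary frequency of 1339i cm-1. How long are the two bonds to H9 there? The calculation has lengths of 1.35 Å for H9-C8 and 1.35 Å for H9-C9 at the transition state. For scale, the ends of the path offer H9-C9 measuring 1.11 Å at the reactant end of the path and H9-C8 measuring 1.09 Å at the product end of the path.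

How far has each bond come? Here by bond order is meant the Wiberg bond order in the IAO basis, by charge the IAO charge, at B3LYP-D3(BJ)/def2-SVP. In those terms, H9-C8 has made 44% of its change in bond order at the transition state, and H9-C9 has made 50% of its change in bond order. What of the two bonds next to the moving hydrogen? The same structure shows a C9-C8 bond order of 1.40 and a C8-N6 bond order of 1.34.

Does charge shift with H9? Compare H9 with a charge of 0.14 e at the reactant end of the path with H9 with a charge of 0.17 e at the transition state. At the receiving carbon, the pair is C8 with a charge of -0.21 e at the reactant end of the path and C8 with a charge of -0.25 e at the transition state.

Where does this structure lie between reactant and product? In the calculation, the saddle point is central, and the path has a single stage.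

Only now can the height be asked about, and a convention is needed for that: the level is ωB97M-V/def2-TZVP//B3LYP-D3(BJ)/def2-SVP in the gas phase and the energies are given in enthalpy, unless something else is named; a barrier is counted from the reactant at its lowest located minimum. The climb comes out as a barrier of 22.4 kcal/mol in enthalpy above the reactant at its lowest located minimum at ωB97M-V/def2-TZVP//B3LYP-D3(BJ)/def2-SVP in the gas phase.

And where does the step end? The calculation closes it with a -28.6 kcal/mol reaction energy in enthalpy between the separate, relaxed molecules of the two sides at ωB97M-V/def2-TZVP//B3LYP-D3(BJ)/def2-SVP in the gas phase.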